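Notes to self on one step, as drawn: `C[C:2](=[O:4])[C-:8](C)[N+:7]#[C:1]c1ccc(F)cc1>>C[c:2]1[o:4][c:1](-c2ccc(F)cc2)[n:7][c:8]1C`.

The bond to make is C1-O4; it is the one new bond in the drawing, and no bond breaks. C2-O4 drops to a single bond, starting from the double bond of the carbonyl group. C8-C2 gains double-bond character. C1-N7 is drawn triple on the left and stands as a ring bond on the right. As drawn, from left to right, this step is a ring closure of a C-acyl nitrile ylide to an oxazole.

Now the neighbours, read off the drawing. C1 carries the fluorophenyl group and is bonded to N7. N7 has the formal plus charge, and C8, next to it, has the formal minus charge and a methyl group. C2 carries the other methyl group and O4. O4 is joined to C2, C2 to C8, C8 to N7 and N7 to C1, so closing C1-O4 makes the ring. The product is drawn as a five-membered ring.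

Open points for the saddle point. How far apart are the two closing atoms there? How much of the new bond exists? What has happened to C8-C2, C1-N7 and C2-O4 by that stage? Does the charge on either closing atom shift on the way there?

A note on terms: by bond order is meant the Wiberg bond order in the IAO basis, by charge the IAO charge, at B3LYP-D3(BJ)/def2-SVP.

The optimised saddle point has C1-O4 measuring 2.56 Å at the transition state, against C1-O4 measuring 1.36 Å at the product end of the path. The new bond shows C1-O4 with a bond order of 0.14 at the transition state, and C1-O4 has covered 8% of the way to its product bond order. Its neighbours in the ring-to-be stand at C8-C2 with a bond order of 1.19, C1-N7 with a bond order of 2.21 and C2-O4 with a bond order of 1.63. On to the charges: the calculation puts a charge of 0.05 e on C1 at the reactant end of the path and a charge of 0.20 e on C1 at the transition state. The oxygen end shows a charge of -0.46 e on O4 at the reactant end of the path and a charge of -0.49 e on O4 at the transition state. As for where this point lies between the two ends of the path, the transition state is early.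

Next, the height of the climb. From here on, the setting, unless another is named: electronic energy, ωB97M-V/def2-TZVP//B3LYP-D3(BJ)/def2-SVP, the gas phase, with a barrier measured from the reactant at its lowest located minimum. Level after level on the same structures (the saddle point and the minima on both sides, from B3LYP-D3(BJ)/def2-SVP), the barrier in electronic energy above the reactant at its lowest located minimum in the gas phase reads 3.2 kcal/mol at B3LYP-D3(BJ)/def2-SVP, 4.2 kcal/mol at B3LYP-D3(BJ)/def2-TZVP, 3.9 kcal/mol at M06-2X/6-31G(d), 4.7 kcal/mol at ωB97X-D/def2-TZVP and 4.3 kcal/mol at ωB97M-V/def2-TZVP.

What happens with a continuum around the molecule? At B3LYP-D3(BJ)/def2-SVP, in electronic energy, the SMD (solvation model based on density) continuum model of acetonitrile in place of the gas phase raises the barrier, counted from the reactant at its lowest located minimum, by 2.1 kcal/mol. For the other solvent, at B3LYP-D3(BJ)/def2-SVP, in electronic energy, the SMD (solvation model based on density) continuum model of toluene in place of the gas phase raises the barrier, counted from the reactant at its lowest located minimum, by 1.6 kcal/mol.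

Last question: where does the step end? The closed ring comes in with a reaction energy of -50.7 kcal/mol in electronic energy between the reactant and the product, each at its lowest located minimum at ωB97M-V/def2-TZVP//B3LYP-D3(BJ)/def2-SVP in the gas phase.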